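A: When people quote "the barrier" of this reaction, which number do they mean?

B: Start with the drawing: `[CH2:4]=[CH:2][CH:5]=[CH2:1].c1cncc(C[CH:9]=[O:8])c1>>c1cncc(C[C@@H:9]2[CH2:4][CH:2]=[CH:5][CH2:1][O:8]2)c1`. On the left stands a chain of four carbons with two double bonds, and C4 and C1 are its methylene ends. The inner carbons C2 and C5 each carry one hydrogen. In the partner, C9 is an aldehyde carbon: it holds O8 by a double bond, one hydrogen, and a methylene group that leads on to a pyridine ring. As drawn, from left to right, this step is a hetero-Diels-Alder reaction of a diene with a heterodienophile. Two bonds form, C4-C9 and C1-O8, so a six-membered ring closes with O8 as its one oxygen. C9-O8 drops to a single bond. C4-C2 and C5-C1 each drop to a single bond, while C2-C5 rises to a double bond. The transition state is the endo one, with the reacting atoms in a ring of six.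

How high does this saddle point stand? And what becomes of that height as each further term joins the electronic energy? Energies are given in electronic energy at ωB97M-V/def2-TZVP//B3LYP-D3(BJ)/def2-SVP in the gas phase and a barrier is counted from the separated molecules, unless something else is named. For the bare electronic energy, the calculation arrives at a 24.1 kcal/mol barrier at ωB97M-V/def2-TZVP//B3LYP-D3(BJ)/def2-SVP in the gas phase, in electronic energy, above the separated molecules. Zero-point energy is the next term, and with it the saddle point shows a 26.5 kcal/mol barrier at ωB97M-V/def2-TZVP//B3LYP-D3(BJ)/def2-SVP in the gas phase, in electronic energy with zero-point energy, above the separated molecules. Enthalpy comes next, and here the step has a 25.2 kcal/mol barrier at ωB97M-V/def2-TZVP//B3LYP-D3(BJ)/def2-SVP in the gas phase, in enthalpy, above the separated molecules. In free energy, the climb comes out as a 40.1 kcal/mol barrier at ωB97M-V/def2-TZVP//B3LYP-D3(BJ)/def2-SVP in the gas phase, in free energy (harmonic, 1 atm), above the separated molecules. The low modes can be handled after Grimme, and that version has a 40.2 kcal/mol barrier at ωB97M-V/def2-TZVP//B3LYP-D3(BJ)/def2-SVP in the gas phase, in free energy (low modes after Grimme, 1 atm), above the separated molecules.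

One choice remains. The standard state of a free energy is the fixed concentration or pressure of every species to which that free energy refers, and for dissolved species a fixed molar concentration takes the place of a fixed gas pressure. With the molar standard state, the harmonic treatment shows a 38.2 kcal/mol barrier at ωB97M-V/def2-TZVP//B3LYP-D3(BJ)/def2-SVP in the gas phase, in free energy (harmonic, 1 M), above the separated molecules. The version with the Grimme low modes has a 38.3 kcal/mol barrier at ωB97M-V/def2-TZVP//B3LYP-D3(BJ)/def2-SVP in the gas phase, in free energy (low modes after Grimme, 1 M), above the separated molecules.

And where does the step lead? The step has a reaction energy of -24.7 kcal/mol at ωB97M-V/def2-TZVP//B3LYP-D3(BJ)/def2-SVP in the gas phase, in electronic energy, between the minima at the two ends of the path. It also shows a reaction energy of -22.9 kcal/mol at B3LYP-D3(BJ)/def2-SVP in the gas phase, in electronic energy, between the minima at the two ends of the path.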